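In `CC(=O)c1ccc(/[C:1](=[CH:6]/[C:5](C)=[O:4])[CH3:2])cc1>>CC(=O)c1ccc([C:1](/[CH:6]=[C:5](/C)[OH:4])=[CH2:2])cc1`, H2-O4 forms. In the same step, H2-C2 breaks. As drawn, from left to right, this step is a [1,5] sigmatropic shift of hydrogen from a methyl group, cis to the carbonyl group, to the oxygen of an enone or enal, giving a dienol.

The reactant is an open-chain enone. Its carbonyl carbon C5 carries O4 and a methyl group, and it is joined to C6, a vinylic carbon with one hydrogen. C6 is doubly bonded to C1, and C1 bears two further groups: the methyl carbon C2, one of whose three hydrogens is H2, and a benzene ring. That ring has an acetyl group para to C1. O4 has no hydrogen on this side of the step. Along the drawn chain, the two ends of the shift are C2 and O4, with C1, C6 and C5 between them in that sequence.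

The product is an isomer of the reactant. H2 passes from C2 to O4, which makes O4 a hydroxyl oxygen on C5 and leaves C2 as a terminal methylene carbon with two hydrogens. In the drawn structures, C2-C1 rises to a double bond and C6-C5 rises to a double bond, while C1-C6 drops to a single bond and C5-O4 drops to a single bond. C1 is now a diene carbon that bears the benzene ring, and C5 is an enol carbon that bears the methyl group. Across C6-C5, the drawing places O4 cis to C1 and the methyl group trans to C1.

The geometries come from B3LYP-D3(BJ)/def2-SVP and stay the same at both levels; all energies are electronic energies in the gas phase; by reaction energy is meant the difference between the reactant and the product, each at its lowest located minimum. This step's reaction energy reads 7.2 kcal/mol at M06-2X/def2-TZVP and 9.0 kcal/mol at ωB97M-V/def2-TZVP: a shift of +1.8 kcal/mol. For this class (153 counted steps), the median shift is +1.8 kcal/mol and eight of ten fall between +1.5 kcal/mol and +2.0 kcal/mol; this step, one of those counted, lies inside that span. For a further step of this class, add 1.8 kcal/mol to the value at M06-2X/def2-TZVP, and the result estimates its reaction energy at ωB97M-V/def2-TZVP, usually to within 0.3 kcal/mol (how far the span above reaches from its median); that margin is on the change of level alone. On this step 7.2 kcal/mol plus 1.8 kcal/mol gives 9.0 kcal/mol, which is the value computed at ωB97M-V/def2-TZVP to the tenth.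

How often such an estimate holds was counted on some computed cases of the class; for further cases it may hold less often.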